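What sits on the reacting atoms of these two molecules, and how high is each way of joining them?

Start with the drawings. The diene is `C/[CH:1]=[CH:2]/[CH:7]=[CH2:5]` and the aldehyde is `c1coc([CH:4]=[O:6])n1`. A methyl group sits on C1, at one end of the diene. The other end, C5, is a bare methylene end, and C2 and C7 lie between them with one hydrogen each. In the aldehyde, C4 carries the oxazole ring and one hydrogen, and it is double-bonded to O6. The ring is attached through its carbon between nitrogen and oxygen.

Each end of the diene can meet each end of the carbon-oxygen double bond, so there are two ways of pairing them. In the meta pairing C5-C4 and C1-O6 form, as on the exo meta path: `C/[CH:1]=[CH:2]/[CH:7]=[CH2:5].c1coc([CH:4]=[O:6])n1>>C[C@@H:1]1[CH:2]=[CH:7][CH2:5][C@@H:4](c2ncco2)[O:6]1`. In the ortho pairing C1-C4 and C5-O6 form, as on the endo ortho path: `C/[CH:1]=[CH:2]/[CH:7]=[CH2:5].c1coc([CH:4]=[O:6])n1>>C[C@H:1]1[CH:2]=[CH:7][CH2:5][O:6][C@H:4]1c1ncco1`. Either way two bonds form and a six-membered ring closes that holds one oxygen. Along the way C2-C7 rises to a double bond, while C1-C2, C5-C7 and C4-O6 drop to single bonds. In the meta products C1 and C4 are both bonded to O6, and in the ortho products C1 is bonded directly to C4. Each pairing comes as exo and as endo. That gives four paths. The exo meta path leads to `C[C@@H]1C=CC[C@@H](c2ncco2)O1` and the endo meta path to `C[C@H]1C=CC[C@@H](c2ncco2)O1`; the endo ortho path leads to `C[C@H]1C=CCO[C@H]1c1ncco1` and the exo ortho path to `C[C@@H]1C=CCO[C@H]1c1ncco1`.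

From the structures alone, what should one look for? The forecaster reasoned that the methyl group would make the remote end C5 the most nucleophilic carbon of the diene. It reasoned that the oxazole ring would leave C4 as the electron-poor end of the carbonyl group. The forecaster expected that C5 with C4 and C1 with O6 would be the natural match. It judged that the ortho pairing would pay for joining C4 to the less nucleophilic C1. The forecaster thought that the flat oxazole ring would gain a stabilizing interaction over the diene in the endo arrangement. It expected that this endo gain would be smaller than the gap between the pairings. The forecaster expected that the barriers would rise from endo meta through exo meta and endo ortho to exo ortho.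

Unless the sentence names something else, read every energy as electronic energy at ωB97M-V/def2-TZVP on geometries from B3LYP-D3(BJ)/def2-SVP in the gas phase and every barrier as measured from the separated molecules. The blind forecast that the barriers would rise in the order the endo meta path, the exo meta path, the endo ortho path and the exo ortho path holds: in rising order of the barrier in electronic energy above the separated molecules at ωB97M-V/def2-TZVP//B3LYP-D3(BJ)/def2-SVP in the gas phase: the endo meta path, 19.2 kcal/mol; the exo meta path, 21.2 kcal/mol; the endo ortho path, 22.4 kcal/mol; the exo ortho path, 23.7 kcal/mol.

Take the two meta forms side by side: the endo meta path is favoured over the exo meta path, of the paths computed, and the barrier in electronic energy above the separated molecules at ωB97M-V/def2-TZVP//B3LYP-D3(BJ)/def2-SVP in the gas phase of the endo meta path lies 2.0 kcal/mol below that of the exo meta path. Across the two endo forms, the barrier in electronic energy above the separated molecules at ωB97M-V/def2-TZVP//B3LYP-D3(BJ)/def2-SVP in the gas phase of the endo ortho path lies 3.2 kcal/mol above that of the endo meta path. For the remaining contrast, the barrier in electronic energy above the separated molecules at ωB97M-V/def2-TZVP//B3LYP-D3(BJ)/def2-SVP in the gas phase of the endo meta path lies 4.5 kcal/mol below that of the exo ortho path.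

Next come the transition states themselves. The bond orders are of Wiberg's kind, in the IAO basis and the charges are IAO charges, at B3LYP-D3(BJ)/def2-SVP. The transition state is central in all four paths. Begin with the bonds of the meta pairing: C5-C4 has covered 41% of the way to its product bond order at the transition state of the exo meta path, and C1-O6 has covered 41% of the way to its product bond order. At the transition state of the exo meta path, C5-C4 and C1-O6 are about equally far along. The endo form of that pairing has its own two figures: C5-C4 has covered 47% of the way to its product bond order at the transition state of the endo meta path, and C1-O6 has covered 38% of the way to its product bond order. Turning to the ortho pairing, C1-C4 has covered 43% of the way to its product bond order at the transition state of the endo ortho path, and C5-O6 has covered 43% of the way to its product bond order. Its exo form comes next: C1-C4 has covered 40% of the way to its product bond order at the transition state of the exo ortho path, and C5-O6 has covered 46% of the way to its product bond order.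

Now the charges, atom by atom. The meta paths have -0.31 e on C5 at the transition state of the exo meta path and -0.28 e on C5 at the transition state of the endo meta path. The ortho paths have -0.12 e on C5 at the transition state of the endo ortho path and -0.11 e on C5 at the transition state of the exo ortho path. At the methyl-bearing end of the diene, the meta paths have 0.05 e on C1 at the transition state of the exo meta path and 0.04 e on C1 at the transition state of the endo meta path. The ortho paths have -0.11 e on C1 at the transition state of the endo ortho path and -0.12 e on C1 at the transition state of the exo ortho path. The carbonyl carbon has 0.12 e on C4 at the transition state of the exo meta path and 0.14 e on C4 at the transition state of the endo meta path. Its ortho counterparts are 0.12 e on C4 at the transition state of the endo ortho path and 0.11 e on C4 at the transition state of the exo ortho path. For the carbonyl oxygen, in rising order of the charge on O6 at the transition state: the endo meta path, -0.45 e; the endo ortho path, -0.42 e, and the exo meta path, -0.42 e, and the exo ortho path, -0.40 e, about the same.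

That leaves the far side of each path, the relaxed product. In rising order of the reaction energy in electronic energy between the separate, relaxed molecules of the two sides at ωB97M-V/def2-TZVP//B3LYP-D3(BJ)/def2-SVP in the gas phase: the endo meta path, -29.5 kcal/mol, and the exo meta path, -29.3 kcal/mol, about the same; the exo ortho path, -26.6 kcal/mol; the endo ortho path, -25.2 kcal/mol.

Does the reaction energy go along with the barrier across these four paths?

Among the four paths, in four of the five pairs that differ in both, the lower barrier in electronic energy above the separated molecules at ωB97M-V/def2-TZVP//B3LYP-D3(BJ)/def2-SVP in the gas phase goes with the lower reaction energy between the separate, relaxed molecules of the two sides, in the other one with the higher; in one further pair the barrier differs though the reaction energy does not.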